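Here is the step as drawn: `CNC(=O)[C:2](COC/[CH:3]=[CH:9]/[CH:7]=[CH2:4])=[CH2:6]>>CNC(=O)[C@:2]12COC[C@@H:3]1[CH:9]=[CH:7][CH2:4][CH2:6]2`. Start with what sits on the reacting carbons. C2 carries the methylamide carbonyl, the methylene end C6 through a double bond, and a methylene arm that runs through the ether oxygen back to C3. C3 is one end of the diene, which runs C3, C9, C7, C4, and it holds the other end of that arm. C4 and C6 are bare methylene ends.

The step drawn here, read from left to right, is an intramolecular Diels-Alder reaction.

The drawing asks for two new bonds, C4-C6 and C3-C2. C7-C9 rises to a double bond, while C4-C7, C9-C3 and C6-C2 each drop to a single bond. The product has a six-membered carbon ring fused to a five-membered ring holding the oxygen, and the amide stays on C2 at the ring junction.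

Anyone lifting a barrier from a paper has to ask which level it belongs to. Here the saddle point and the minima on both sides were optimised at B3LYP-D3(BJ)/def2-SVP, and every other level is a single point on those geometries. The saddle point is trans at the ring fusion and s-cis at the carbonyl group on C2. What does a change of level do to the barrier, and in which direction? How high is the barrier at each level?

Here the level is B3LYP-D3(BJ)/def2-SVP in the gas phase, energies are told in electronic energy and a barrier is measured from the reactant at its lowest located minimum, save where something else is named.

The first single point keeps the basis set and swaps the functional. From B3LYP-D3(BJ)/def2-SVP to PBE0-D3(BJ)/def2-SVP//B3LYP-D3(BJ)/def2-SVP the barrier, counted from the reactant at its lowest located minimum, falls by 2.2 kcal/mol; both barriers are in electronic energy in the gas phase. The second single point swaps both functional and basis set. From B3LYP-D3(BJ)/def2-SVP to ωB97X-D/6-311+G(d,p)//B3LYP-D3(BJ)/def2-SVP the barrier, counted from the reactant at its lowest located minimum, rises by 6.4 kcal/mol; both barriers are in electronic energy in the gas phase.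

Now the barriers themselves, starting from the level of the geometry. The saddle point stands at an 18.8 kcal/mol barrier above the reactant at its lowest located minimum, in electronic energy at B3LYP-D3(BJ)/def2-SVP in the gas phase. Next comes a 16.6 kcal/mol barrier above the reactant at its lowest located minimum, in electronic energy at PBE0-D3(BJ)/def2-SVP//B3LYP-D3(BJ)/def2-SVP in the gas phase. The third entry is a 25.2 kcal/mol barrier above the reactant at its lowest located minimum, in electronic energy at ωB97X-D/6-311+G(d,p)//B3LYP-D3(BJ)/def2-SVP in the gas phase.

What about the far end of the path, the product set against the reactant? The calculation starts with a -28.1 kcal/mol reaction energy between the reactant and the product, each at its lowest located minimum, in electronic energy at B3LYP-D3(BJ)/def2-SVP in the gas phase. Next comes a -39.0 kcal/mol reaction energy between the reactant and the product, each at its lowest located minimum, in electronic energy at PBE0-D3(BJ)/def2-SVP//B3LYP-D3(BJ)/def2-SVP in the gas phase. The third entry is a -30.8 kcal/mol reaction energy between the reactant and the product, each at its lowest located minimum, in electronic energy at ωB97X-D/6-311+G(d,p)//B3LYP-D3(BJ)/def2-SVP in the gas phase.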